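The forecaster's first thought on seeing the structures would be of a migration tied to a ring closure. I start where it started, with `[H]/N=[C:8](\C)[NH:3]N[CH:5]=[O:2]` going to `[H]/N=[C:8](\C)[O:2][CH:5]1N[NH:3]1`.

Let me read the drawing myself. C8 is the carbon that carries the methyl group and the imine nitrogen. It is bonded to N3. N3 is bonded to a second nitrogen, and that nitrogen carries the formyl carbon C5 with its oxygen O2. In the product C8 sits on O2. N3 sits on C5. So C8-O2 forms. N3-C5 forms. N3-C8 breaks. C5-O2 drops to a single bond. N3, its neighbour nitrogen and C5 make a three-membered ring in the product. I commit to that list and move on.

Now the forecast. The forecaster pictured the carbon moving from nitrogen to oxygen while the small ring closes in the same motion. It reasoned that such a saddle point should be tight and poorly set up for overlap. The forecaster argued that the reactant gives up conjugation on both sides of the hydrazine unit, and that the product should pay for its small ring. It concluded that the saddle point should look like the product, with the new bonds far along and the old one stretched. For the new carbon-oxygen contact the forecaster expected a distance between a loose contact and a full single bond. The forecaster judged the ring-closing bond to be the more reluctant of the two, so it expected that bond to be the longer one. For the climb, the forecaster thought of thermal shifts of a forbidden kind and guessed a value to suit.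

Now the calculation. Geometry comes before energy. I take the ring-closing bond and ask where N3 stands relative to C5. The optimised saddle point has an N3-C5 distance of 1.46 Å at the transition state, and the product end shows an N3-C5 distance of 1.42 Å at the product end of the path. On this distance, the blind forecast of 1.95 Å for N3-C5 at the transition state is 0.49 Å longer than the calculated value.

Next, the oxygen and C8. The computed structure shows a C8-O2 distance of 1.82 Å, against a C8-O2 distance of 1.36 Å at the product end of the path. The blind forecast of 1.85 Å for C8-O2 at the transition state is 0.03 Å longer than the calculated value and counts as a hit.

The bond that goes is N3-C8. I find an N3-C8 distance of 1.40 Å at the reactant end of the path and an N3-C8 distance of 1.81 Å at the transition state. The reacting atoms N3, C5, O2 and C8 form a four-membered ring at this point.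

How far has each bond come? I need a convention here: the bond orders are of Wiberg's kind, in the IAO basis and the charges are IAO charges, at B3LYP-D3(BJ)/def2-SVP. Then N3-C5 stands at 85% of its change in bond order at the transition state. Beside it, C8-O2 stands at 43% of its change in bond order, and N3-C8 stands at 52% of its change in bond order. The carbonyl is the remaining bond on my list, and it appears as C5-O2 with a bond order of 1.17. Along the whole route, along the path C8-O2 lags behind N3-C5, and the path runs in one stage. As a single figure, on average the three forming and breaking bonds stand at 60% of their change in bond order at the transition state. As to where the saddle point lies, the blind forecast that the transition state would be late holds: the transition state is late.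

Only the height is left. One convention before it: unless something else is named, an energy here is an electronic energy at ωB97M-V/def2-TZVP on geometries from B3LYP-D3(BJ)/def2-SVP in the gas phase, and a barrier is counted from the minimum at the reactant end of the path. The two ends of the route are separated by a 32.2 kcal/mol reaction energy in electronic energy between the minima at the two ends of the path at ωB97M-V/def2-TZVP//B3LYP-D3(BJ)/def2-SVP in the gas phase. The climb itself comes out as an 80.0 kcal/mol barrier in electronic energy above the minimum at the reactant end of the path at ωB97M-V/def2-TZVP//B3LYP-D3(BJ)/def2-SVP in the gas phase. For that number, the blind forecast of 55.0 kcal/mol for the barrier in electronic energy above the minimum at the reactant end of the path at ωB97M-V/def2-TZVP//B3LYP-D3(BJ)/def2-SVP in the gas phase lies 25.0 kcal/mol under the calculated value.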